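Five atoms make the ring at the saddle point, and the bonds change in that ring: `[CH2:1]=[NH+:5][CH2-:8].C[C:9](C)=[CH:7]C1CC1>>C[C:9]1(C)[CH2:1][NH:5][CH2:8][C@@H:7]1C1CC1`. The step drawn here, read from left to right, is a 1,3-dipolar cycloaddition of an azomethine ylide to an alkene.

I read the left side atom by atom. C1 is double-bonded to N5. N5 carries a hydrogen and the formal positive charge, and it is joined to C8, which carries the formal negative charge. In the other molecule, C9 holds two methyl groups and is double-bonded to C7. C7 holds the cyclopropyl group. Now the right side. Two bonds form: C1-C9 and C8-C7. C1-N5 drops to a single bond. C9-C7 drops to a single bond. So C1, N5, C8, C7 and C9 are closed into one ring, and the nitrogen keeps its hydrogen. That settles the drawn structures.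

The saddle point I am looking at is endo, with the cyclopropyl group as the reference. It and the minima on both sides were optimised at B3LYP-D3(BJ)/def2-SVP in the gas phase. Every other level is a single point on those geometries. Three questions stay open. What does a change of level do to this barrier? How high is the barrier at each level? What is the reaction energy at each level?

Energies come next, and I fix the convention now. Unless something else is named, barriers are counted from the separated molecules and given in electronic energy, in the gas phase, at B3LYP-D3(BJ)/def2-SVP.

I take the shifts ahead of the barriers. I start with ωB97X-D/def2-SVP. In electronic energy in the gas phase, the change from B3LYP-D3(BJ)/def2-SVP to ωB97X-D/def2-SVP//B3LYP-D3(BJ)/def2-SVP raises the barrier, counted from the separated molecules, by 1.3 kcal/mol. I turn to PBE0-D3(BJ)/def2-SVP. In electronic energy in the gas phase, the change from B3LYP-D3(BJ)/def2-SVP to PBE0-D3(BJ)/def2-SVP//B3LYP-D3(BJ)/def2-SVP moves the barrier, counted from the separated molecules, by 0.6 kcal/mol: the two values count as about the same.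

Now the barriers themselves, one level at a time. The starting value is a 2.2 kcal/mol barrier at B3LYP-D3(BJ)/def2-SVP in the gas phase, in electronic energy, above the separated molecules. Next I set down a 3.3 kcal/mol barrier at M06-2X/6-311+G(d,p)//B3LYP-D3(BJ)/def2-SVP in the gas phase, in electronic energy, above the separated molecules. Then I write a 3.5 kcal/mol barrier at ωB97X-D/def2-SVP//B3LYP-D3(BJ)/def2-SVP in the gas phase, in electronic energy, above the separated molecules. The last level carries a 1.6 kcal/mol barrier at PBE0-D3(BJ)/def2-SVP//B3LYP-D3(BJ)/def2-SVP in the gas phase, in electronic energy, above the separated molecules, and beside it I place a 9.9 kcal/mol barrier at PBE0-D3(BJ)/def2-SVP//B3LYP-D3(BJ)/def2-SVP in the gas phase, in electronic energy, above the complex of the two partners. One caution: in a basis of this size each partner borrows the other's basis functions once the two are close, which lowers the complex and the transition state by a few kcal/mol against the separated molecules (basis-set superposition).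

That leaves the two ends of the path, the reactants and the product ring. The calculation assigns the step a reaction energy of -63.0 kcal/mol at B3LYP-D3(BJ)/def2-SVP in the gas phase, in electronic energy, between the separate, relaxed molecules of the two sides. Next stands a reaction energy of -70.2 kcal/mol at M06-2X/6-311+G(d,p)//B3LYP-D3(BJ)/def2-SVP in the gas phase, in electronic energy, between the separate, relaxed molecules of the two sides. Then comes a reaction energy of -74.3 kcal/mol at ωB97X-D/def2-SVP//B3LYP-D3(BJ)/def2-SVP in the gas phase, in electronic energy, between the separate, relaxed molecules of the two sides. I close the list with a reaction energy of -72.8 kcal/mol at PBE0-D3(BJ)/def2-SVP//B3LYP-D3(BJ)/def2-SVP in the gas phase, in electronic energy, between the separate, relaxed molecules of the two sides.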